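Which bonds have to change when this reaction runs: `C[C@@H:7]([CH3:8])[Se@@:4](c1ccc(C(F)(F)F)cc1)=[O:5]>>C[CH:7]=[CH2:8].FC(F)(F)c1ccc([Se:4][OH:5])cc1`?

Good question, and the labels answer it if you read them slowly. One new bond appears: H8-O5 forms. Two bonds break: H8-C8 and C7-Se4. And C8-C7 rises to a double bond, while Se4-O5 drops to a single bond.

Now take the left side atom by atom. The selenium, labelled Se4, carries three groups as drawn: the oxygen O5, an aryl group and the carbon C7. The aryl group is a six-membered carbon ring with a trifluoromethyl group para to the selenium. C7 bears one hydrogen and two methyl carbons, and one of those two is labelled C8. H8 is one of the hydrogens on C8.

Walk along the atoms from one end: H8 sits on C8, C8 on C7, C7 on Se4, and Se4 on O5. The hydrogen and the oxygen stand at the two ends of this chain, and the left side of the equation holds a single molecule. So O5 receives H8 from C8 of that same molecule, with no outside partner to carry the hydrogen.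

Then look at the right side, where two molecules stand. One is a three-carbon alkene: C7 keeps its hydrogen and its methyl group, and C8 is now a methylene end. The other holds the aryl group on Se4, with O5 still on Se4 and the former H8 now on O5. The aryl ring and its trifluoromethyl group come through untouched: none of their bonds is among those that change.

The calculation treats all of this as one step, with a single saddle point between a minimum on either side.

Each number in a solvent rests on single points at the gas-phase geometries, in electronic energy at B3LYP-D3(BJ)/def2-SVP, and is set against the gas phase; the barrier is counted from the minimum at the reactant end of the path; up to 0.5 kcal/mol counts as about the same.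

For the passage of H8 to O5, the calculation finds a barrier of 17.1 kcal/mol in the gas phase.

Acetonitrile raises the barrier by 2.2 kcal/mol in the conductor-like model and raises it by 1.9 kcal/mol in SMD.

Toluene raises the barrier by 1.2 kcal/mol in the conductor-like model and raises it by 0.7 kcal/mol in SMD.

In the conductor-like model the barrier comes out 1.0 kcal/mol higher in acetonitrile than in toluene.

The charges are IAO charges.

The named atoms are H8 on the methyl carbon C8, the carbon C7 that carries the selenium, the selenium Se4 and its oxygen O5, and at them H8-O5 forms, H8-C8 breaks, C7-Se4 breaks, C8-C7 rises to a double bond and Se4-O5 drops to a single bond.

Signs aside, the named atoms bear 0.54 e less charge at the transition state than at the reactant end of the path.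

Of every 100 steps computed alike whose named atoms bear over 0.10 e less charge, signs aside, at the transition state, acetonitrile in the conductor-like model lowers the barrier in 31, leaves it about the same in 35 and raises it in 34: this step is one of the 34 with the higher barrier; in SMD acetonitrile raises this step's barrier. With the geometries unchanged, a better level, ωB97M-V/def2-TZVP, gives this step a gas-phase barrier of 25.4 kcal/mol.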